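`CC(C)/[CH:2]=[S+:7]/[O-:5].C/[CH:8]=[CH:9]/C>>CC(C)[C@@H:2]1[S:7][O:5][C@H:9](C)[C@H:8]1C`

`CC(C)/[CH:2]=[S+:7]/[O-:5].C/[CH:8]=[CH:9]/C(F)(F)F>>CC(C)[C@@H:2]1[S:7][O:5][C@H:9](C(F)(F)F)[C@H:8]1C`

Read from left to right, both reactions drawn here are of one class: each is a 1,3-dipolar cycloaddition of a sulfine (a thiocarbonyl oxide) to an alkene.

One group separates the two schemes: C9 of the alkene carries a methyl group in the methyl member and a trifluoromethyl group in the trifluoromethyl member. The rest of the drawing is shared. The sulfine is a small molecule with an isopropyl group and a hydrogen on C2. C2 is double-bonded to S7, which carries a positive formal charge, and S7 is bonded to O5, which carries a negative one. The alkene has its double bond between C8 and C9, and C8 carries a methyl group in both members.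

Two bonds form in each reaction: C2-C8 joins the sulfine carbon to one alkene carbon, and O5-C9 joins the sulfine oxygen to the other. No bond breaks outright, but C2-S7 drops to a single bond, and so does C8-C9. The changed group sits directly on C9, an atom that takes one of the new bonds.

Each product is a saturated five-membered ring made of C2, S7, O5, C9 and C8, with no formal charges left. The isopropyl group stays on C2 and the methyl group on C8.

The kind of energy and the level stay the same throughout: electronic energy, at B3LYP-D3(BJ)/def2-SVP; each structure is the one optimised in the gas phase, and the solvent model is laid on it by a single point; for either member a barrier is the height above the separated molecules; no lower barrier is named where the two lie within 1.0 kcal/mol.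

In the gas phase, the methyl member has a barrier of 8.7 kcal/mol and the trifluoromethyl member one of 10.5 kcal/mol: the methyl member has the lower one, by 1.8 kcal/mol.

The methyl member comes to a barrier of 9.5 kcal/mol in a conductor-like polarizable continuum model of toluene, the trifluoromethyl member to one of 11.6 kcal/mol: the methyl member has the lower one, by 2.1 kcal/mol.

From the gas phase to the conductor-like model of toluene the methyl member's barrier moves by +0.8 kcal/mol and the trifluoromethyl member's by +1.1 kcal/mol; the trifluoromethyl member's barrier less the methyl member's makes a gap of +1.8 kcal/mol before the change and of +2.1 kcal/mol after, a move of 0.3 kcal/mol.

With 436 pairs of 356 reactions of this class counted, a single barrier moves by a median of 1.2 kcal/mol, the gap of a pair by a median of 0.3 kcal/mol, signs left aside; eight of ten gaps keep within 0.6 kcal/mol; of the 297 pairs whose gap is called in the gas phase, the order is kept in the conductor-like model of toluene by 272, turned round by none and too close to call for 25; the count holds this pair too.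

As for a further pair of this class, carry the gap over from the gas phase to the conductor-like model of toluene unchanged and allow 0.6 kcal/mol, which covers eight cases of ten; a barrier by itself moves by 1.2 kcal/mol in the median, at least twice as far as a gap (0.3 kcal/mol); these numbers leave aside how near the continuum model comes to the truth.

With 0.3 kcal/mol, the move of this pair's gap lies within the 0.6 kcal/mol that eight of ten keep; the methyl member has the lower barrier in the gas phase and in the conductor-like model of toluene alike: the order holds.

How often such an estimate holds was counted on some computed cases of the class; for further cases it may hold less often.

The def2-SVP basis is too small for the bonds of oxidised sulfur. Outside that comparison, on the same geometries, the more reliable ωB97M-V/def2-TZVP gives gas-phase barriers of 19.2 kcal/mol for the methyl member and 22.4 kcal/mol for the trifluoromethyl member.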